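How close can a forecast from the structures alone come to the barrier of this step and to its transition state?

The forecaster could see the reactants, the products and the bonds that change, and it could see none of the calculation's numbers. Here is the step as drawn: `c1c(CNc2[nH][c:7](c3cnnc-3n2)[O-:1])cc(C(F)(F)F)cc1.[CH3:9][Br:3]>>c1(cc(CNc2[nH][c:7]([O:1][CH3:9])c3-c(nnc3)n2)ccc1)C(F)(F)F.[Br-:3]`.

In kind, the step is a displacement of halide from an alkyl halide by an aryloxide.

The substrate carries its negative charge on O1, which is bonded to C7 in a fused ring system. The bromomethane has C9 bonded to Br3. O1-C9 forms and C9-Br3 breaks, and bromide is the second product.

The forecaster pictured bromide leaving opposite the attacking oxygen. It thought that C9 should be easy to reach and that bromide should leave well, so the nucleophile was expected to decide the barrier. The forecaster reasoned that the charge on O1 should be spread over the ring nitrogens and the fused nitrogen-rich ring. It argued that this spread should make the anion a fairly weak nucleophile, and that charge would have to be drawn back onto O1 as the new bond formed. A localized alkoxide would face a very small barrier. This anion should face a clearly larger one, since the partners should be well bound to each other and the reaction should be less exothermic. The forecaster expected the barrier to land a little above that of a phenoxide-type nucleophile. It reasoned that a stabilized anion should give a somewhat later transition state than a hard alkoxide. It expected C9-Br3 to be clearly stretched from its normal length. It expected the forming O1-C9 to be much longer than a finished ether bond.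

Now we can turn to the calculation.

A neural network potential named OrbMol v2 yielded the geometries and energies.

For what follows, gas-phase electronic energy is meant, counted from the complex of both partners, unless said otherwise.

How high is the step, then? The calculation arrives at a 19.6 kcal/mol barrier. The path was followed from a single initial conformer.

The blind forecast of 14.0 kcal/mol for the barrier lies 5.6 kcal/mol under the calculated value.

What does the transition state look like? To judge how far each bond has changed, take this convention: bond orders (Wiberg) and charges were computed with GFN2-xTB. The optimised structure shows a bond order of 0.34 for O1-C9 at the saddle point, a bond order of 0.56 for C9-Br3 and a bond order of 1.41 for O1-C7.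

The lengths come next, beginning with the breaking bond. The computed geometries place C9-Br3 at 1.95 Å at the path's reactant end, and they place C9-Br3 at 2.41 Å at the transition state.

The guess of 2.31 Å for C9-Br3 is 0.10 Å shorter than the calculated value.

Last comes the new bond. The optimised structures have O1-C9 measuring 1.45 Å at the path's product end and O1-C9 at 1.97 Å at the saddle point.

The forecast of 2.00 Å for O1-C9 is 0.03 Å longer than the calculated value. The potential was fitted to ωB97M-V with def2-TZVPD.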